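The question is which bonds change in the step `CS[C:8](=[S:7])[O:4][C@@:5]1(C(C)=O)CCCC[CH2:3]1>>CS[C:8]([SH:7])=[O:4].CC(=O)[C:5]1=[CH:3]CCCC1` and how high its barrier is. As drawn, from left to right, this step is a Chugaev elimination. H3-S7 has to form, while H3-C3 and C5-O4 have to break. C3-C5 rises to a double bond, O4-C8 rises to a double bond, and C8-S7 drops to a single bond. The reactant `CS[C:8](=[S:7])[O:4][C:5]1(C(C)=O)CCCC[CH2:3]1` is one molecule built on a saturated six-membered carbon ring. C5 is a ring carbon with no hydrogen: besides its two ring neighbours, one of which is C3, it bears the acetyl group and O4. C3 is a ring methylene, and H3 is one of its two hydrogens. O4 links C5 to C8. C8 has three partners: O4, the terminal sulfur S7 by a double bond, and the sulfur of a methylthio group. S7 bears no hydrogen in the reactant. None of the bonds within the acetyl group, the methylthio group or the other four ring carbons changes. At the saddle point the reacting atoms H3, S7, C8, O4, C5 and C3 form a ring of six atoms, and the acetyl carbonyl group is s-cis to the forming C3-C5 double bond. Two molecules come out of the step. In `CC(=O)[C:5]1=[CH:3]CCCC1` the six-membered ring has gained its new double bond between C3 and C5, with the acetyl group on C5 and one hydrogen on C3. In `CS[C:8](=[O:4])[SH:7]` O4 is doubly bound to C8, and S7 bears the former H3. Counted from the reactant at its lowest located minimum: electronic energies, gas phase, geometries from B3LYP-D3(BJ)/def2-SVP throughout. +6.1 kcal/mol: by so much this step's barrier moves from B3LYP-D3(BJ)/def2-SVP, 23.5 kcal/mol, to ωB97M-V/def2-TZVP, 29.6 kcal/mol. That move has a median of +6.2 kcal/mol in its class (41 steps computed alike) and runs from +5.4 kcal/mol to +7.7 kcal/mol in eight of ten: this step lies inside that span. For a next step of this class computed alike: add the class's median to the barrier at B3LYP-D3(BJ)/def2-SVP and allow for 1.5 kcal/mol: so near the sum came to the barrier at ωB97M-V/def2-TZVP in eight of ten or more of these steps. This step's own sum, 29.7 kcal/mol, misses its barrier at ωB97M-V/def2-TZVP by 0.1 kcal/mol: within the allowance.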